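`CO[C:9]1=[CH:5][C@H:8](N(C)C(C)=O)[C:2]1=O>>CO[C:9](/[CH:5]=[CH:8]/N(C)C(C)=O)=[C:2]=O`

`CO[C:9]1=[CH:5][C@@H:8](F)[C:2]1=O>>CO[C:9](/[CH:5]=[CH:8]/F)=[C:2]=O`

One class holds both reactions shown: taken from left to right as drawn, either one is an electrocyclic ring opening of a cyclobutenone to a vinylketene.

One group separates these two structures: on C8 the acetyl(methyl)amino member carries an acetyl(methyl)amino group, joined through its nitrogen, and the fluoro member carries a fluorine atom. On the left-hand side of each reaction stands a four-membered ring bearing a ketone and a methoxy group. In ring order its atoms are C2, C9, C5 and C8: C2 is the ketone carbon, C9 holds the methoxy group and is double-bonded to C5, and C8 is the ring carbon bonded to both C5 and C2. On the right-hand side of each reaction the ring is gone and an open chain stands in its place. C2-C8 breaks. C2-C9 rises to a double bond, and C2 keeps its oxygen, which gives the ketene unit. C5-C8 rises to a double bond. C9-C5 drops to a single bond. The changed group sits directly on an atom whose bonds change. On the left-hand side, C8 holds the group and one hydrogen at one end of C2-C8. On the right-hand side, C8 holds them at the end of the chain, as one end of the C5-C8 double bond.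

Structures are not part of the comparison: reactants and products are those of B3LYP-D3(BJ)/def2-SVP, and so are the harmonic frequencies; a reaction energy is, for both members, the difference between the reactant and the product, each at its lowest located minimum, left-hand side subtracted from right-hand side; two reaction energies within 1.0 kcal/mol of each other are too close to call; otherwise the more negative one is named as the lower; what is compared throughout is the reaction energy at B3LYP-D3(BJ)/def2-SVP in the gas phase; the zero-point-corrected energy of a molecule is its electronic energy together with what its harmonic vibrations hold at absolute zero.

The acetyl(methyl)amino member's reaction energy in electronic energy amounts to 5.0 kcal/mol, the fluoro member's to 11.1 kcal/mol: a difference of 6.1 kcal/mol, and the acetyl(methyl)amino member lies lower.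

In the zero-point-corrected energy, 4.1 kcal/mol is computed as the reaction energy of the acetyl(methyl)amino member, 9.7 kcal/mol as that of the fluoro member: a difference of 5.6 kcal/mol, and the acetyl(methyl)amino member lies lower.

Run the fluoro member's reaction forwards and the acetyl(methyl)amino member's backwards, on paper: the energy of that exchange is the fluoro member's reaction energy less the acetyl(methyl)amino member's.

The shifts from electronic energy to the zero-point-corrected energy are -0.9 kcal/mol (the acetyl(methyl)amino member) and -1.4 kcal/mol (the fluoro member); that takes the difference from +6.1 kcal/mol to +5.6 kcal/mol: a change of 0.5 kcal/mol.

For 275 counted pairs from 256 reactions of the class, the median shift of a reaction energy is 1.1 kcal/mol in size, the median change of a difference 0.2 kcal/mol; eight in ten differences change by 0.4 kcal/mol or less; for the 198 pairs that can be ranked in electronic energy, the ranking in the zero-point-corrected energy is the same in 193, reversed in none and too close to call in 5; this pair was itself counted for the class.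

For one more pair from the class, the difference in the zero-point-corrected energy can be put equal to the one in electronic energy, a rule that is off by 0.4 kcal/mol or less eight times out of ten; the ranking is kept in 193 of 198 ranked pairs; single reaction energies are shifted at least twice as much, 1.1 kcal/mol against 0.2 kcal/mol in the median; agreement between the two settings is counted; the accuracy of the harmonic treatment is a separate matter.

Held against that rule, this pair's difference changes by 0.5 kcal/mol, outside the rule's 0.4 kcal/mol; in electronic energy as in the zero-point-corrected energy, the lower reaction energy belongs to the acetyl(methyl)amino member.

How often such an estimate holds was counted on some computed cases of the class; for further cases it may hold less often.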